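Two bonds form and two bonds break in `C[c:7]1nc[cH:5][n:1][n:8]1.C[C:6]#[C:4]Br>>C[c:7]1nc[cH:5][c:6](C)[c:4]1Br.[N:1]#[N:8]`: C7-C4 and C5-C6 form, C7-N8 and N1-C5 break.

As drawn, from left to right, this step is a Diels-Alder reaction of a triazine or pyridazine with an alkyne in which dinitrogen leaves in the same kinetic step. From the saddle point the path followed at this level leads down to the aromatic ring and dinitrogen and passes the bicyclic adduct's geometry without stopping at a minimum.

What is the ring that reacts? `C[c:7]1nc[cH:5][n:1][n:8]1` is a triazine, a six-membered ring of three carbons and three nitrogens. N8 and N1 are bonded to each other in it. C7 lies next to N8 and carries a methyl group; C5 lies next to N1 and carries hydrogen. The two remaining ring atoms, a nitrogen and a carbon bearing hydrogen, link C7 to C5.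

And the other molecule? `C[C:6]#[C:4]Br` is an alkyne: a triple bond joins C6, which carries a methyl group, to C4, which carries bromine.

What is new in the product? `C[c:6]1[cH:5]cn[c:7](C)[c:4]1Br` is a six-membered ring with one nitrogen, and its carbons C7, C4, C6 and C5 stand in that sequence and bear a methyl group, bromine, a methyl group and hydrogen. N1 and N8 are now a separate molecule, `N#N`, joined by a triple bond.

In this class two molecules meet at the saddle point; its barriers here are measured from the separated molecules, at B3LYP-D3(BJ)/def2-SVP, gas phase, on that level's own geometries and harmonic frequencies. The zero-point energy is the vibrational energy left at absolute zero; the saddle point's share less the starting point's is added to the electronic barrier.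

This step's barrier: 21.7 kcal/mol in electronic energy, 22.7 kcal/mol with zero-point energy; the correction is +1.0 kcal/mol.

40 of this class's steps give a median correction of +0.7 kcal/mol; their middle four fifths span +0.4 kcal/mol to +1.1 kcal/mol; the step told here lies inside that range.

For a further step of the class: its electronic barrier plus 0.7 kcal/mol, margin 0.4 kcal/mol: enough in at least four of five counted steps.

The rule's answer for this step is 22.4 kcal/mol, the calculated barrier 22.7 kcal/mol; they part by 0.3 kcal/mol: inside the margin.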